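On seeing `Nc1ccon1` drawn next to `NC1=CC2ON12`, the forecaster thought at once of what the five-membered ring would have to give up. The labelled reaction is `N[c:3]1[n:6]o[cH:4][cH:2]1>>N[C:3]1=[CH:2][CH:4]2O[N:6]12`. N6 and C4 both carry the ring oxygen, and they face each other across the ring. C4-N6 forms, and no bond of the drawing is cut. The new bond divides the old ring in two: a three-membered ring of C4, the oxygen and N6, and a four-membered ring of C3, C2, C4 and N6. The two small rings share the new bond as their common edge. The amino group stays on C3, one atom away from the place where the ring closes.

The forecaster reasoned that the stabilisation of the flat five-membered ring would be lost with nothing bought in return. It expected the two small fused rings to make the product very costly in energy. The forecaster argued that the amino group could not make up for this, since it sits on neither reacting atom. The forecaster judged that squeezing the oxygen into a three-membered ring would be the main penalty, and that this would keep C4 and N6 from approaching easily. From so costly a product the forecaster inferred that the transition state should come late and should look like the bicycle. It therefore expected the new bond to be well on its way to its final length at that point. The forecaster concluded that the barrier should stand above the usual values for ring closures of this kind, since the reaction energy alone would set a high lower limit.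

Now to the geometry of the saddle point. The reacting atoms C4 and N6 there form a ring of three atoms with the bridging oxygen, and the calculation gives C4-N6 at 1.86 Å at the transition state, against C4-N6 at 1.45 Å at the product end of the path. The motion across the top carries a single imaginary frequency of 936i cm-1. A word on the bookkeeping of bonds and charges: bond orders are Wiberg bond orders in the IAO basis and charges are IAO charges, at B3LYP-D3(BJ)/def2-SVP. By that count the calculation finds C4-N6 with a bond order of 0.45 at the transition state, and C4-N6 has made 38% of its change in bond order. The carbon frame at the same point shows C4-C2 with a bond order of 1.11 and C3-C2 with a bond order of 1.43, and next to them stands C3-N6 with a bond order of 1.09. As for the sequence, along the path the bonds change in one stage. The charges on the two atoms that join can be followed as well. The calculation puts a charge of 0.06 e on C4 at the reactant end of the path and a charge of -0.21 e on N6. At the saddle point it gives a charge of 0.30 e on C4 at the transition state and a charge of -0.33 e on N6.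

How high is the climb? On the convention for the energies: what follows is electronic energy at ωB97M-V/def2-TZVP on geometries from B3LYP-D3(BJ)/def2-SVP in the gas phase wherever nothing else is named, with each barrier counted from the minimum at the reactant end of the path. The calculation gives a barrier of 90.8 kcal/mol in electronic energy above the minimum at the reactant end of the path at ωB97M-V/def2-TZVP//B3LYP-D3(BJ)/def2-SVP in the gas phase. For the bicycle itself it gives a reaction energy of 67.0 kcal/mol in electronic energy between the minima at the two ends of the path at ωB97M-V/def2-TZVP//B3LYP-D3(BJ)/def2-SVP in the gas phase.

That leaves the three items one by one. On the length of the new bond: the blind forecast of 1.85 Å for C4-N6 at the transition state came out 0.01 Å too short, which counts as a hit. On where the saddle point lies along the path: the blind forecast that the transition state would be late does not hold: the saddle point is early. On the height of the climb: the blind forecast of 70.0 kcal/mol for the barrier in electronic energy above the minimum at the reactant end of the path at ωB97M-V/def2-TZVP//B3LYP-D3(BJ)/def2-SVP in the gas phase came out 20.8 kcal/mol too low.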